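How high is the barrier of this step, and how does that number change with what is counted?

In `Br/[CH:3]=[CH:8]/[CH:2]=[CH2:6].CN(C)C(=O)C[CH:9]=[O:5]>>CN(C)C(=O)C[C@@H:9]1[CH2:6][CH:2]=[CH:8][C@@H:3](Br)[O:5]1`, bromine sits on C3 at one end of the diene, and C6 at the other end is an unsubstituted methylene end. The aldehyde carbon C9 carries a methylene linked to the dimethylamide group, and O5 is its carbonyl oxygen.

As drawn, from left to right, this step is a hetero-Diels-Alder reaction of a diene with a heterodienophile.

Two bonds form, C6-C9 and C3-O5, so a six-membered ring closes. C9-O5 drops to a single bond, C6-C2 and C8-C3 each drop to a single bond, and C2-C8 rises to a double bond.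

The forecaster reasoned that the amide lies one carbon removed from the carbonyl and cannot conjugate with it. It concluded that the aldehyde is an essentially unactivated partner. The forecaster judged that a carbonyl partner without a Lewis acid should be sluggish. It expected the barrier to exceed that of an all-carbon cycloaddition. For the other end of the step, the forecaster reasoned that two sigma bonds replace a carbon-oxygen pi bond and a carbon-carbon pi bond. It concluded that the reaction should release energy, and that it should release somewhat less than an all-carbon cycloaddition.

The question now calls for an energy.

The setting, unless another is named: electronic energy, ωB97M-V/def2-TZVP//B3LYP-D3(BJ)/def2-SVP, the gas phase, with a barrier measured from the separated molecules. The transition state computed for this step is the exo one.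

The calculation finds a barrier that comes to 25.6 kcal/mol in electronic energy above the separated molecules at ωB97M-V/def2-TZVP//B3LYP-D3(BJ)/def2-SVP in the gas phase.

On the height of this step, the blind forecast of 27.0 kcal/mol for the barrier in electronic energy above the separated molecules at ωB97M-V/def2-TZVP//B3LYP-D3(BJ)/def2-SVP in the gas phase was 1.4 kcal/mol too high, which counts as a hit.

The bare electronic energy is only the first kind of energy to consider. With zero-point energy included, the same saddle point shows a barrier that comes to 27.6 kcal/mol in electronic energy with zero-point energy above the separated molecules at ωB97M-V/def2-TZVP//B3LYP-D3(BJ)/def2-SVP in the gas phase.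

Enthalpy brings a barrier that comes to 26.7 kcal/mol in enthalpy above the separated molecules at ωB97M-V/def2-TZVP//B3LYP-D3(BJ)/def2-SVP in the gas phase.

The next kind is free energy, where the harmonic treatment yields a barrier that comes to 40.8 kcal/mol in free energy (harmonic, 1 atm) above the separated molecules at ωB97M-V/def2-TZVP//B3LYP-D3(BJ)/def2-SVP in the gas phase.

The treatment of low modes after Grimme gives each vibration an entropy between that of a harmonic oscillator and that of a free rotor, closer to the rotor the softer the vibration, while zero-point energy and enthalpy stay harmonic.

That treatment yields a barrier that comes to 41.9 kcal/mol in free energy (low modes after Grimme, 1 atm) above the separated molecules at ωB97M-V/def2-TZVP//B3LYP-D3(BJ)/def2-SVP in the gas phase.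

The standard state is the last choice among the kinds of energy. Harmonic free energy at this standard state comes out as a barrier that comes to 38.9 kcal/mol in free energy (harmonic, 1 M) above the separated molecules at ωB97M-V/def2-TZVP//B3LYP-D3(BJ)/def2-SVP in the gas phase.

With the low modes after Grimme, the answer is a barrier that comes to 40.0 kcal/mol in free energy (low modes after Grimme, 1 M) above the separated molecules at ωB97M-V/def2-TZVP//B3LYP-D3(BJ)/def2-SVP in the gas phase.

Now the level of theory.

With the saddle point and the minima on both sides kept as optimised at B3LYP-D3(BJ)/def2-SVP, the barrier in electronic energy above the separated molecules in the gas phase comes to 20.6 kcal/mol at B3LYP-D3(BJ)/def2-SVP, 27.8 kcal/mol at B3LYP/6-31G(d), 20.0 kcal/mol at B3LYP-D3(BJ)/6-31G(d), 21.0 kcal/mol at PBE0-D3(BJ)/def2-TZVP and 25.6 kcal/mol at ωB97M-V/def2-TZVP.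

Each of these values can be set against the level of the geometry itself.

From B3LYP-D3(BJ)/def2-SVP to B3LYP/6-31G(d)//B3LYP-D3(BJ)/def2-SVP the barrier, counted from the separated molecules, rises by 7.2 kcal/mol; both barriers are in electronic energy in the gas phase.

From B3LYP-D3(BJ)/def2-SVP to B3LYP-D3(BJ)/6-31G(d)//B3LYP-D3(BJ)/def2-SVP the barrier, counted from the separated molecules, moves by 0.6 kcal/mol: the two values count as about the same; both barriers are in electronic energy in the gas phase.

From B3LYP-D3(BJ)/def2-SVP to PBE0-D3(BJ)/def2-TZVP//B3LYP-D3(BJ)/def2-SVP the barrier, counted from the separated molecules, moves by 0.4 kcal/mol: the two values count as about the same; both barriers are in electronic energy in the gas phase.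

The step leads on to the ring, and the last question is where it ends.

The path closes with a reaction energy that comes to -31.5 kcal/mol in electronic energy between the minima at the two ends of the path at ωB97M-V/def2-TZVP//B3LYP-D3(BJ)/def2-SVP in the gas phase.

The same path shows a reaction energy that comes to -30.8 kcal/mol in electronic energy between the minima at the two ends of the path at B3LYP-D3(BJ)/def2-SVP in the gas phase.

The two sides, taken apart, show a reaction energy that comes to -34.8 kcal/mol in electronic energy between the separate, relaxed molecules of the two sides at ωB97M-V/def2-TZVP//B3LYP-D3(BJ)/def2-SVP in the gas phase.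

The blind forecast of -19.0 kcal/mol for the reaction energy in electronic energy between the separate, relaxed molecules of the two sides at ωB97M-V/def2-TZVP//B3LYP-D3(BJ)/def2-SVP in the gas phase was 15.8 kcal/mol too high.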